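In the reaction `C[C:8](=[CH2:4])[CH-:2][N+:1]#[C:5]C1CCCC1>>C[C:8]1=[CH:2][N:1]=[C:5](C2CCCC2)[CH2:4]1`, a cyclopentyl group sits on C5, the carbon at one end of the triple bond to N1, and a methyl group sits on C8. The reactant is an open-chain nitrile ylide: N1 carries the formal positive charge, and its other neighbour, C2, carries the formal negative charge and one hydrogen. C2 is bonded to C8, and C8 is joined by a double bond to C4, a methylene end with two hydrogens. The two ends of this chain, C4 and C5, are linked through C8, C2 and N1. The reaction joins these ends: C5-C4 forms, C8-C4 drops to a single bond, C2-C8 rises to a double bond, and C5-N1 drops to a double bond, all in the same step. The product is a neutral five-membered ring with one nitrogen atom and two double bonds. In it, C4 is a ring methylene between C5 and C8, and the formal charges on N1 and C2 are gone.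

Of this reaction's class 53 reactions are computed by us and summarised on a card (the numbers of one class's reactions, counted together); each is, as drawn, a 1,5-electrocyclisation of a C-vinyl nitrile ylide; all of them start from a nitrile ylide with a prop-1-en-2-yl group on the carbanion carbon and a carbon group on the nitrile carbon, a C-vinyl nitrile ylide with methyl on the nitrile carbon and a group on the inner carbon of the vinyl group or a C-vinyl nitrile ylide with a para-substituted phenyl ring on the nitrile carbon. Electronic energies throughout, at ωB97M-V/def2-TZVP//B3LYP-D3(BJ)/def2-SVP in the gas phase; barriers are measured from the minimum at the reactant end of the path. Half of the card's barriers lie under 9.9 kcal/mol, half over it; the middle eight tenths reach from 9.1 kcal/mol to 10.8 kcal/mol. For a member left out, the estimate by the others' median lies 0.6 kcal/mol from its calculated barrier on the mean; it comes within two kcal/mol for 100% of the members. The other members' median gives this reaction 9.9 kcal/mol. This reaction's barrier from the calculation itself is 10.1 kcal/mol. That lies inside the span of the card's middle eight tenths. Estimate and calculation lie 0.2 kcal/mol apart, the estimate too low; on the mean the card errs by 0.6 kcal/mol, so this miss is the smaller. At the saddle point, C5-C4 spans 2.43 Å to 2.46 Å over the card's middle eight tenths, is estimated at 2.45 Å and calculated at 2.44 Å.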